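`CO[C@@:10]12[CH:9]=[CH:5][C@@H:3]([O:11][C:1]1=O)[C:2](OC)=[C:8]2C`

On seeing the structures, the thought goes straight to the two-atom bridge, C1 and O11: `CO[C@@:10]12[CH:9]=[CH:5][C@@H:3]([O:11][C:1]1=O)[C:2](OC)=[C:8]2C>>CO[c:10]1[cH:9][cH:5][cH:3][c:2](OC)[c:8]1C.O=[C:1]=[O:11]`. The step drawn here, read from left to right, is a retro-Diels-Alder loss of carbon dioxide from the bicyclic adduct of a 2-pyrone and an alkyne. Read the drawing the way a synthetic chemist reads any ring system. C10 carries a methoxy group and has no hydrogen, while C3 carries a hydrogen. C1 also carries a carbonyl oxygen. The bridge hangs on the six-membered carbon ring by two single bonds, and those are the two drawn as breaking: C10-C1 and C3-O11.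

The forecaster reasoned that the bridge would leave as carbon dioxide in one concerted move. It reasoned that the six remaining carbons would become a benzene ring. The forecaster thought that the gain of that ring and of so stable a fragment should keep the barrier in check. The forecaster argued that the two methoxy groups would lower it slightly. The forecaster expected the two bonds to break out of step. The forecaster judged C3-O11 to be the weaker of the two. The forecaster thought that positive charge on C3 should find help from the neighbouring C2 and its methoxy group, but was probably mistaken about that group, which sits on the middle carbon of an allyl unit and cannot stabilise the charge by resonance. The forecaster thought that oxygen departure would be easier than breaking the carbon-carbon bond at quaternary C10. C3-O11 should therefore be clearly the longer bond at the transition state, and C10-C1 should be stretched less. The forecaster concluded that the transition state would be central, neither very early nor late.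

Now for the calculation, starting with the height of the climb. For the energies, unless something else is named, an energy here is an electronic energy at ωB97M-V/def2-TZVP on geometries from B3LYP-D3(BJ)/def2-SVP in the gas phase, and a barrier is counted from the minimum at the reactant end of the path. The calculation arrives at a barrier of 17.2 kcal/mol in electronic energy above the minimum at the reactant end of the path at ωB97M-V/def2-TZVP//B3LYP-D3(BJ)/def2-SVP in the gas phase. The blind forecast of 28.0 kcal/mol for the barrier in electronic energy above the minimum at the reactant end of the path at ωB97M-V/def2-TZVP//B3LYP-D3(BJ)/def2-SVP in the gas phase lies 10.8 kcal/mol over the calculated value. The step as a whole comes with a reaction energy of -54.8 kcal/mol in electronic energy between the minima at the two ends of the path at ωB97M-V/def2-TZVP//B3LYP-D3(BJ)/def2-SVP in the gas phase.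

Next come the two bonds that hold the bridge on. The optimised reactant has a C10-C1 distance of 1.57 Å at the reactant end of the path and a C3-O11 distance of 1.47 Å. Moving up to the top of the climb, the carbon-carbon bond comes in with a C10-C1 distance of 1.76 Å at the transition state. The forecast of 1.95 Å for C10-C1 is 0.19 Å longer than the calculated value. The carbon-oxygen bond comes in with a C3-O11 distance of 1.86 Å. The forecast of 2.20 Å for C3-O11 is 0.34 Å longer than the calculated value.

Lengths are only part of what a chemist wants here, so the next question is how far each bond has moved toward the products. The charges are IAO charges and the bond orders are of Wiberg's kind, in the IAO basis, at B3LYP-D3(BJ)/def2-SVP. The bond order of C10-C1 at the transition state, 0.63, is larger than that of C3-O11, 0.49. The drawn double bonds of the ring appear as C9-C5 with a bond order of 1.73 at the transition state and C8-C2 with a bond order of 1.59. Around C10, the drawn single bonds of the ring appear as C10-C9 with a bond order of 1.06 and C10-C8 with a bond order of 1.03. Around C3, the same kind of bond appears as C5-C3 with a bond order of 1.14 and C3-C2 with a bond order of 1.13. Inside the leaving bridge stands O11-C1 with a bond order of 1.37.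

Turning those orders into progress, C10-C1 has made 27% of its change in bond order, and C3-O11 has made 44% of its change in bond order. C3-O11 is further along than C10-C1 at the transition state. On average the two breaking bonds stand at 36% of their change in bond order at the transition state. Along the path the bonds change in one stage. As for the look of the transition state, the blind forecast that the transition state would be central does not hold: this is an early transition state.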